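I start with what the forecaster could see: the two drawn molecules, the list of bonds that change, the method and the medium. It could see no energy, no length and no bond order. I take the same starting point.

I name the molecules: partner A is `C#[C:6][C:7]([NH2:3])=O`, which bears N3, C6, C7 and H3, and partner B is `[CH2:2]=[NH:1]`, which bears N1 and C2. I read the drawings. C2-C6 forms and N1-H3 forms. C6-C7 breaks and H3-N3 breaks. The reacting atoms N1, C2, C6, C7, N3 and H3 make up a ring of six atoms at the transition state. The products are `C#CCN` and `N=C=O`.

Now the forecast, briefly. The forecaster reasoned that the main cost would lie in cleaving a strong carbon-carbon bond between the alkyne carbon and the carbonyl carbon. It expected some payback from the new carbon-carbon bond, the new bond of hydrogen to nitrogen and the cumulated product. The forecaster thought that the acidity of the amide hydrogen should ease its migration. Even so, it expected a demanding climb for a neutral fragmentation of this kind. The forecaster reasoned that C6-C7 should be stretched a good deal at the saddle point, since the cleavage would have to come before the payback. The hydrogen was expected to sit roughly midway between its two nitrogens. The forecaster judged that the transition state would be central, because the breaking would be advanced while the new carbon-carbon bond would still be long.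

I go on to the calculation, geometry before energy. I look at the carbon-carbon bond that is given up. The optimised saddle point has a C6-C7 distance of 1.64 Å at the transition state, against a C6-C7 distance of 1.47 Å at the reactant end of the path. On that stretch: the blind forecast of 2.05 Å for C6-C7 at the transition state was 0.41 Å too long.

I move to the hydrogen. The computed structure shows an N1-H3 distance of 1.07 Å, with an H3-N3 distance of 1.67 Å. The forecast of 1.25 Å for N1-H3 was 0.18 Å too long.

How far has each bond come? I need a convention: by bond order is meant the Wiberg bond order in the IAO basis, by charge the IAO charge, at B3LYP-D3(BJ)/def2-SVP. On the hydrogen side, H3-N3 has covered 80% of the way to its product bond order at the transition state, and N1-H3 has covered 77% of the way to its product bond order. On the carbon side, C2-C6 has covered 52% of the way to its product bond order, and C6-C7 has covered 27% of the way to its product bond order. By this measure, the forecaster's guess that the breaking of C6-C7 would run ahead of the forming of C2-C6 does not hold. I take the whole ring at once: on average the four forming and breaking bonds stand at 59% of their change in bond order. As to where the saddle point lies, the blind forecast that the transition state would be central holds: the saddle point is central.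

The motion across the top is a single imaginary frequency of 429i cm-1, and of the stretching of the four forming and breaking bonds in the imaginary mode, C2-C6 makes up 53%.

The energy is left. I fix the convention: what follows is electronic energy at ωB97M-V/def2-TZVP on geometries from B3LYP-D3(BJ)/def2-SVP in the gas phase wherever nothing else is named, with each barrier counted from the complex of the two partners. The two ends of the path are linked by a -6.6 kcal/mol reaction energy in electronic energy between the minima at the two ends of the path at ωB97M-V/def2-TZVP//B3LYP-D3(BJ)/def2-SVP in the gas phase. The calculation finds a barrier of 50.5 kcal/mol in electronic energy above the complex of the two partners at ωB97M-V/def2-TZVP//B3LYP-D3(BJ)/def2-SVP in the gas phase. For this height, the blind forecast of 40.0 kcal/mol for the barrier in electronic energy above the complex of the two partners at ωB97M-V/def2-TZVP//B3LYP-D3(BJ)/def2-SVP in the gas phase was 10.5 kcal/mol too low.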